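Notes to self: one pair, one change. As drawn, for the first member: `COC(=O)C[C:6]#[N+:9][S-:4].N#CC[CH:7]=[CH2:1]>>COC(=O)C[C:6]1=[N:9][S:4][CH2:1][C@@H:7]1CC#N`. C6 is the carbon of the dipole, triple-bonded to N9, and N9 carries S4 with its negative charge. The partner, `[CH2:1]=[CH:7]CC#N`, is the same in both members. C1 is its terminal methylene end, and C7 beside it carries the cyanomethyl arm. Two bonds form, C6-C7 and S4-C1, while C7-C1 drops to a single bond and C6-N9 to a double bond. The product `COC(=O)CC1=NSC[C@@H]1CC#N` has a five-membered ring.

The varied group stands right on C6, an atom that forms a new bond. In the first member it is a methylene carrying the ester, (methoxycarbonyl)methyl. In the second it is a ring, 4-chlorophenyl, as in `[S-][N+]#Cc1ccc(Cl)cc1`.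

The forecaster reasoned that the aryl ring would conjugate with the nitrile sulfide unit and lower the energy of the separated dipole. At the transition state that unit would bend, and part of the conjugation would be given up. The forecaster thought the methylene arm would offer no such conjugation, which would leave a less stabilized and more reactive dipole. The ester one carbon away was thought to sharpen the dipole slightly toward an unactivated alkene. The forecaster concluded that the (methoxycarbonyl)methyl member would have the lower barrier, and it judged that conjugation lost by the aryl dipole would make up the gap.

The level is ωB97M-V/def2-TZVP//B3LYP-D3(BJ)/def2-SVP in the gas phase and the energies are given in electronic energy, unless something else is named; a barrier is counted from the separated molecules. The blind forecast that the (methoxycarbonyl)methyl member would have the lower barrier holds: the barrier in electronic energy above the separated molecules at ωB97M-V/def2-TZVP//B3LYP-D3(BJ)/def2-SVP in the gas phase for the (methoxycarbonyl)methyl member, 7.4 kcal/mol, is lower than that for the 4-chlorophenyl member, 9.1 kcal/mol. On the size of the gap, the blind forecast of 2.0 kcal/mol for the gap by which the (methoxycarbonyl)methyl member would lie below the other, both barriers taken in electronic energy above the separated molecules at ωB97M-V/def2-TZVP//B3LYP-D3(BJ)/def2-SVP in the gas phase, came out 0.3 kcal/mol too large, which counts as a hit. Member against member, the barrier in electronic energy above the separated molecules at ωB97M-V/def2-TZVP//B3LYP-D3(BJ)/def2-SVP in the gas phase of the (methoxycarbonyl)methyl member lies 1.7 kcal/mol below that of the 4-chlorophenyl member.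

Now the two transition states, bond by bond. Bond orders are Wiberg bond orders in the IAO basis and charges are IAO charges, at B3LYP-D3(BJ)/def2-SVP. The group sits on C6, and the new bond at that atom is C6-C7. The optimised structures show 2.29 Å for C6-C7 and 2.69 Å for S4-C1 at the transition state of the (methoxycarbonyl)methyl member, and 2.26 Å for C6-C7 and 2.64 Å for S4-C1 at the transition state of the 4-chlorophenyl member. At the other end of the dipole, S4-C1 at the transition state of the (methoxycarbonyl)methyl member, 2.69 Å, is longer than that bond at the transition state of the 4-chlorophenyl member, 2.64 Å. For the remaining quantities, the two members are about the same in the C6-C7 distance, the charge on C6, the charge on S4, the charge on C7 and the charge on C1, all at the transition state.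

How evenly do the two new bonds come in? S4-C1 and C6-C7 are about equally far along at the transition state of the (methoxycarbonyl)methyl member, and at the transition state of the 4-chlorophenyl member, S4-C1 and C6-C7 are about equally far along. As for the place on the path, the transition state is early in both members.

The step ends in the ring, and there the reaction energy in electronic energy between the separate, relaxed molecules of the two sides at ωB97M-V/def2-TZVP//B3LYP-D3(BJ)/def2-SVP in the gas phase for the (methoxycarbonyl)methyl member, -55.2 kcal/mol, is lower than that for the 4-chlorophenyl member, -52.7 kcal/mol. A second computed pair of barriers closes these notes: the barrier in electronic energy above the separated molecules at B3LYP-D3(BJ)/def2-SVP in the gas phase for the (methoxycarbonyl)methyl member, 1.2 kcal/mol, is lower than that for the 4-chlorophenyl member, 4.9 kcal/mol.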